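The forecaster could see two drawn molecules and the bonds that change, and it could see no number of the calculation. The reaction as drawn is `COc1cccc[n:1]1.C=C[CH2:6][Br:8]>>C=C[CH2:6][n+:1]1ccccc1OC.[Br-:8]`. As drawn, from left to right, this step is a Menshutkin-type alkylation of an azine at nitrogen by an alkyl halide. Partner A is `COc1cccc[n:1]1`, which bears N1, and partner B is `C=C[CH2:6][Br:8]`, which bears C6 and Br8.

Start with the drawing. N1 is the ring nitrogen of partner A, and the ring carbon next to it carries a methoxy group. C6 is the methylene carbon of partner B: it bears Br8 on one side and a vinyl group on the other. On the right of the arrow N1-C6 is a new bond and C6-Br8 is lost. N1 now carries a formal positive charge, and Br8 stands alone as a bromide anion. The methoxy group and the vinyl group keep their connections.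

From those structures the forecaster reasoned that the double bond next to C6 should ease the step. It expected bromide to serve as a good leaving group. The forecaster argued that the methoxy group beside N1 should weaken the nitrogen as a nucleophile. The forecaster concluded that these effects together would give a moderate barrier. For the geometry it expected C6-Br8 to have stretched past its normal length at the transition state. It expected N1-C6 to be still clearly longer there than in the product. The forecaster assumed that a polar medium would not penalise the separating charges strongly and that the nucleophile would be moderate, so it judged the transition state to be central.

Now for the calculated saddle point. The optimised structure has a single imaginary frequency of 331i cm-1 and an angle N1-C6-Br8 of 164° at the transition state. The bond to bromine starts from a C6-Br8 distance of 2.02 Å at the reactant end of the path and stands at a C6-Br8 distance of 2.55 Å at the transition state. The forecast of 2.42 Å for C6-Br8 is 0.13 Å shorter than the calculated value and counts as a hit. The new bond reaches an N1-C6 distance of 1.49 Å at the product end of the path, and the saddle point has an N1-C6 distance of 2.28 Å at the transition state. The forecast of 2.12 Å for N1-C6 is 0.16 Å shorter than the calculated value.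

Lengths are one measure of a bond and bond orders are another; charges are IAO charges and bond orders are Wiberg bond orders in the IAO basis. How far has each bond come by this point? The saddle point carries N1-C6 with a bond order of 0.24 at the transition state and C6-Br8 with a bond order of 0.43. N1-C6 has made 26% of its change in bond order, and C6-Br8 has made 54% of its change in bond order. The two forming and breaking bonds have made 40% of their change in bond order on average. The blind forecast that the transition state would be central does not hold: the saddle point is early.

As for the course of the path, along the path the bonds change in one stage. Along the path C6-Br8 changes before N1-C6. C6-Br8 is further along than N1-C6 at the transition state, with a synchronicity of 0.64 at the transition state.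

Next, the atoms at the two ends of the reacting unit. The bromine shows a charge of -0.16 e on Br8 at the reactant end of the path and a charge of -0.64 e on Br8 at the transition state. The ring nitrogen shows a charge of -0.35 e on N1 at the reactant end of the path and a charge of -0.24 e on N1 at the transition state. Across the two molecules, partner A has given up 0.22 e of charge at the transition state, and partner B has taken up 0.22 e of charge at the transition state.

That brings us to the energy. Unless something else is named, an energy here is a free energy (harmonic, 1 atm) at B3LYP-D3(BJ)/ma-def2-SVP (with p functions on hydrogen) in a conductor-like polarizable continuum model of acetonitrile, and a barrier is counted from the complex of the two partners; the geometries were optimised in that medium too. What does it cost to bend the two molecules into this geometry, and what comes back from their contact? The electronic distortion energy of partner A at B3LYP-D3(BJ)/ma-def2-SVP (with p functions on hydrogen) in a conductor-like polarizable continuum model of acetonitrile, 1.3 kcal/mol, is smaller than that of partner B, 14.5 kcal/mol. Against that stands an electronic interaction energy of -6.6 kcal/mol between the two distorted partners at the transition state at B3LYP-D3(BJ)/ma-def2-SVP (with p functions on hydrogen) in a conductor-like polarizable continuum model of acetonitrile. Over the whole step the calculation has a reaction energy in free energy (harmonic, 1 atm) between the minima at the two ends of the path at B3LYP-D3(BJ)/ma-def2-SVP (with p functions on hydrogen) in a conductor-like polarizable continuum model of acetonitrile that comes to -17.5 kcal/mol.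

Now the height of the climb that a chemist would plan around, taken on the same geometries. One treatment gives a barrier of 17.4 kcal/mol in free energy (harmonic, 1 atm) above the complex of the two partners at PBE0-D3(BJ)/def2-TZVP//B3LYP-D3(BJ)/ma-def2-SVP (with p functions on hydrogen) in a conductor-like polarizable continuum model of acetonitrile. Another arrives at a barrier of 19.6 kcal/mol in free energy (harmonic, 1 atm) above the complex of the two partners at ωB97M-V/def2-TZVP//B3LYP-D3(BJ)/ma-def2-SVP (with p functions on hydrogen) in a conductor-like polarizable continuum model of acetonitrile. Next comes a barrier of 20.0 kcal/mol in free energy (harmonic, 1 atm) above the complex of the two partners at ωB97X-D/def2-TZVP//B3LYP-D3(BJ)/ma-def2-SVP (with p functions on hydrogen) in a conductor-like polarizable continuum model of acetonitrile. The treatment used for the geometries themselves has a barrier of 13.5 kcal/mol in free energy (harmonic, 1 atm) above the complex of the two partners at B3LYP-D3(BJ)/ma-def2-SVP (with p functions on hydrogen) in a conductor-like polarizable continuum model of acetonitrile. The blind forecast of 18.0 kcal/mol for the barrier in free energy (harmonic, 1 atm) above the complex of the two partners at B3LYP-D3(BJ)/ma-def2-SVP (with p functions on hydrogen) in a conductor-like polarizable continuum model of acetonitrile lies 4.5 kcal/mol over the calculated value.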